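`[CuH:1]<-1(<-[CH2:3]=[CH:4]1CS/C=C(/C)n1c(noc1=O)C(c1ccc(Cl)cc1)=O)<-[C:5]1N(CCN1c1c(C)cc(C)cc1C)c1c(C)cc(cc1C)C`

The organic partner is a terminal alkene, C3-C4, held side-on by Cu1, and the same copper atom also bears the hydride H1: `[CuH:1]<-1(<-[CH2:3]=[CH:4]1CS/C=C(/C)n1c(noc1=O)C(c1ccc(Cl)cc1)=O)<-[C:5]1N(CCN1c1c(C)cc(C)cc1C)c1c(C)cc(cc1C)C>>[Cu:1](<-[C:5]1N(c2c(C)cc(C)cc2C)CCN1c1c(cc(cc1C)C)C)[C@H:4](CS/C=C(\n1c(noc1=O)C(=O)c1ccc(Cl)cc1)C)[CH3:3]`. The inner alkene carbon, C4, carries a chain that contains a sulfur atom and a second carbon-carbon double bond, and this chain ends in a five-membered heterocycle bearing a chlorobenzoyl group. In kind, the step is an insertion of an alkene into a copper-hydrogen bond that leaves copper on the inner carbon. In the starting complex Cu1 holds a dimesityl imidazolidinylidene carbene. C5 is the carbene carbon of that ligand, bonded to Cu1 and flanked by the two nitrogen atoms of its five-membered ring. As the drawing has it, C3-H1 forms while Cu1-H1 and Cu1-C3 break. The sulfur atom, the second double bond, the heterocycle and the chlorobenzoyl group keep their connections from start to end.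

The drawing leaves some questions open. Which alkene carbon takes copper? The direction of addition was fixed by the drawing and not chosen by the calculation, and the direction with Cu1 on C3 is not part of this account. Does the hydride go first to the ketone, the heterocycle or the second double bond? Whether the hydride would take another group of the molecule first was not examined. The source of both energies and geometries is OrbMol v2, which is a neural network potential; OrbMol v2 was fitted to ωB97M-V/def2-TZVPD, and a small network trained at this level on similar steps corrected both geometries and energies. Which spin state do the structures take? The complex was computed as a singlet at all three points.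

The shape can now be followed along the step, starting with the copper-hydrogen bond. Cu1-H1 runs from 1.57 Å at the outset to 1.60 Å at the top. The hold of copper on the alkene appears in the next pair of values. Cu1-C3 is 2.07 Å at the outset and 2.01 Å at the top. At the outset C4-C3 is 1.37 Å, at the top 1.45 Å. The bond being made has its own value at the transition state. C3-H1 is 1.61 Å at the top. The carbene stays on the metal throughout. Cu1-C5 is 1.90 Å at the top. At the finish, C3 is a methyl carbon holding the former H1, and C4 carries Cu1, that methyl group, a hydrogen and the sulfur chain, while C5 remains on Cu1. Bond lengths at the end are not given, as too few were checked.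

The energies complete the account. Gas-phase electronic energy is meant, measured from the starting minimum. The step requires a climb of 14.2 kcal/mol to the saddle point. The barrier belongs to a single initial conformer. Counted from the start, the final form is 18.1 kcal/mol lower. Zero-point energy is left out of the electronic energies, while a hydrogen moves in this step.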